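One bond has to be made in `C[C:9]#[N+:8][CH-:7]/[C:4](C1CCC1)=[N:3]/C>>C[c:9]1[n:8][cH:7][c:4](C2CCC2)[n:3]1C`, C9-N3, and none has to be broken outright; the remaining changes are changes of order, in C7-C4, C9-N8 and C4-N3. The step drawn here, read from left to right, is a ring closure of a C-imidoyl nitrile ylide to an imidazole. In the reactant the atoms concerned form an open chain, C9, N8, C7, C4, N3, in that sequence. C9 carries a methyl group and is joined by a triple bond to N8, which bears the formal positive charge. N8 is singly bound to C7, a carbon with one hydrogen and the formal negative charge. C7 is singly bound to C4. C4 carries the cyclobutyl group, attached through one of its ring carbons, and a double bond to N3. N3, the other end of the chain, carries a methyl group and has no bond to C9 in the reactant. The cyclobutane ring stands outside the chain, and none of its bonds is among those that change. The two ends of the chain are C9 and N3, each bearing a methyl group, and these are the atoms that have to meet. In the product the new bond C9-N3 closes a five-membered ring of C9, N8, C7, C4 and N3. C7-C4 rises to a double bond, C4-N3 drops to a single bond, and C9-N8, triple in the reactant, is a double bond in a Kekulé drawing of the ring. The formal charges are gone, C9 now stands bonded to both ring nitrogens, and N3 bears its methyl group and two ring carbons. The geometries come from B3LYP-D3(BJ)/def2-SVP; the barriers, electronic energies in the gas phase, count from the reactant at its lowest located minimum. -0.8 kcal/mol: by so much this step's barrier moves from B3LYP/def2-SVP, 2.0 kcal/mol, to B3LYP-D3(BJ)/def2-SVP, 1.2 kcal/mol. The class's own record, 40 steps computed alike: a median move of -0.9 kcal/mol, eight of ten from -1.3 kcal/mol to 0.0 kcal/mol: this step lies inside that span. In eight of ten or more of these steps the class's median, added to the barrier at B3LYP/def2-SVP, gave the barrier at B3LYP-D3(BJ)/def2-SVP to within 0.9 kcal/mol: on a next step of the class computed alike allow for that much. For this step too the sum came within the allowance: 1.1 kcal/mol, 0.1 kcal/mol from its barrier at B3LYP-D3(BJ)/def2-SVP; with nothing added the two barriers lie 0.8 kcal/mol apart; this step is itself among the 40 steps counted.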